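Two dienes meet one aldehyde, `CC(=O)OCC=O`: the bromo member starts from `C=CC(=C)Br`, the acetoxy member from `C=CC(=C)OC(C)=O`. As drawn for the bromo member, the reaction is `Br[C:9]([CH:2]=[CH2:7])=[CH2:6].CC(=O)OC[CH:3]=[O:8]>>CC(=O)OC[C@@H:3]1[CH2:6][C:9](Br)=[CH:2][CH2:7][O:8]1`. In both members C6-C3 and C7-O8 form, so the product is a six-membered ring that contains O8. The carbonyl bond C3-O8 drops to a single bond, C6-C9 and C2-C7 drop to single bonds, and C9-C2 rises to a double bond. The aldehyde, with its acetoxymethyl arm on C3, is the same in both. The one change is the group on C9. That atom gains no new bond, but it is bonded to C6, which does.

The forecaster reasoned that the filled orbital of the diene would donate into the empty orbital of the carbonyl. It reasoned that a richer diene and a more nucleophilic C6 would give a lower barrier. The forecaster expected the acetoxy oxygen to donate into the diene and to enrich C6 despite the drain from the ester carbonyl. The forecaster judged bromine to be a much weaker donor and an inductive acceptor that would leave C6 less enriched. The forecaster concluded that the acetoxy member would have the lower barrier, and it guessed a figure for the gap.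

The level is ωB97M-V/def2-TZVP//B3LYP-D3(BJ)/def2-SVP in the gas phase, the energies are given in electronic energy and a barrier is counted from the separated molecules, unless something else is named. Each member's transition state is the exo one; the endo paths are not compared here. On the direction of the effect, the blind forecast that the acetoxy member would have the lower barrier holds: the barrier in electronic energy above the separated molecules at ωB97M-V/def2-TZVP//B3LYP-D3(BJ)/def2-SVP in the gas phase for the acetoxy member, 22.6 kcal/mol, is lower than that for the bromo member, 24.6 kcal/mol. The blind forecast of 3.0 kcal/mol for the gap by which the acetoxy member would lie below the other, both barriers taken in electronic energy above the separated molecules at ωB97M-V/def2-TZVP//B3LYP-D3(BJ)/def2-SVP in the gas phase, came out 1.0 kcal/mol too large, which counts as a hit. Read from one member to the other in the calculation, the barrier in electronic energy above the separated molecules at ωB97M-V/def2-TZVP//B3LYP-D3(BJ)/def2-SVP in the gas phase of the acetoxy member lies 2.0 kcal/mol below that of the bromo member.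

What do the two transition states look like? By bond order is meant the Wiberg bond order in the IAO basis, by charge the IAO charge, at B3LYP-D3(BJ)/def2-SVP. Along the path, the transition state is central in both members. The substituent stands one atom away from C6-C3, and C7-O8 lies at the other end of the diene. On the forming bonds and the atoms that carry them, the two members are about the same in the share of its change in bond order that C6-C3 has made, the share of its change in bond order that C7-O8 has made, the charge on C7, the charge on C3 and the charge on O8, all at the transition state. The atom bonded to C9 has -0.31 e on C6 at the transition state of the bromo member, against -0.33 e on C6 at the transition state of the acetoxy member.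

At the product end of the step, the reaction energy in electronic energy between the separate, relaxed molecules of the two sides at ωB97M-V/def2-TZVP//B3LYP-D3(BJ)/def2-SVP in the gas phase for the acetoxy member, -31.0 kcal/mol, is lower than that for the bromo member, -29.3 kcal/mol. Finally, the barrier in electronic energy above the separated molecules at B3LYP-D3(BJ)/def2-SVP in the gas phase for the acetoxy member, 16.7 kcal/mol, is lower than that for the bromo member, 18.5 kcal/mol.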